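`[BH3-:4][NH3+:6].FC(F)[C:1](c1ccccc1Cl)=[O:7]>>[BH2:4][NH2:6].FC(F)[C@H:1](c1ccccc1Cl)[OH:7]`

`[BH3-:4][NH3+:6].FC(F)[C:1](c1cccc(Cl)c1)=[O:7]>>[BH2:4][NH2:6].FC(F)[C@H:1](c1cccc(Cl)c1)[OH:7]`

Taken from left to right as drawn, the one reaction is a transfer of two hydrogens from an amine borane to a carbonyl group and so is the other.

The single change between the two structures is the place of the chlorine atom on the phenyl ring bonded to C1: the 2-chlorophenyl member has it on the ring carbon adjacent to the one bonded to C1, and the 3-chlorophenyl member has one additional ring carbon between those two. In each member the chlorine atom stands further off from the atoms whose bonds change, neither on such an atom nor next to one, and its place is the same on the left-hand and the right-hand side. The left-hand side of each reaction holds two molecules. One is an amine borane, in which B4 is bonded to N6 and carries H4, N6 carries H6, B4 has a formal negative charge and N6 a formal positive charge. The other is a ketone, whose carbonyl carbon C1 bears a difluoromethyl group and the chlorophenyl ring and is double-bonded to O7. The right-hand side holds the neutral aminoborane, with B4 bonded to N6, and an alcohol in which C1 is a stereocentre. Two bonds are new on the right-hand side, H4-C1 and H6-O7. Two bonds of the left-hand side are gone, B4-H4 and H6-N6. C1-O7 drops to a single bond.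

Right-hand side less left-hand side, taken between the separate, relaxed molecules of the two sides: that is either member's reaction energy; a difference of 1.0 kcal/mol or less is too close to call; above that, the lower reaction energy is the more negative or less positive one; what is compared throughout is the electronic reaction energy at B3LYP-D3(BJ)/def2-SVP; reactants and products keep their gas-phase structures, and the solvent model is applied to these in a single-point calculation. The 2-chlorophenyl member has a reaction energy of -27.6 kcal/mol in the gas phase, the 3-chlorophenyl member one of -23.1 kcal/mol: the 2-chlorophenyl member is lower in reaction energy by 4.5 kcal/mol. In a conductor-like polarizable continuum model of acetonitrile, -16.8 kcal/mol is computed as the reaction energy of the 2-chlorophenyl member, -13.5 kcal/mol as that of the 3-chlorophenyl member: a difference of 3.3 kcal/mol, and the 2-chlorophenyl member lies lower. The 3-chlorophenyl member's reaction energy less the 2-chlorophenyl member's equals the energy of an exchange on paper, in which the 3-chlorophenyl member's reaction runs forwards and the 2-chlorophenyl member's backwards. On going from the gas phase to the conductor-like model of acetonitrile the reaction energy of the 2-chlorophenyl member shifts by +10.8 kcal/mol, the one of the 3-chlorophenyl member by +9.6 kcal/mol; the difference was +4.5 kcal/mol and becomes +3.3 kcal/mol: a change of 1.2 kcal/mol. Within the class (271 counted pairs from 249 reactions), one reaction energy shifts by 10.4 kcal/mol and a pair's difference by 0.6 kcal/mol (median sizes); in eight pairs out of ten the difference changes by 1.3 kcal/mol at most; of 198 pairs with a lower member in the gas phase, that member is still the lower in the conductor-like model of acetonitrile in 183, the other one in 1, and the call is too close in 14; that count includes this pair. For a pair of the class that was not counted, take the difference as it stands in the gas phase and use that value in the conductor-like model of acetonitrile: eight pairs out of ten stay within 1.3 kcal/mol; the ranking is kept in 183 of 198 ranked pairs; single reaction energies are shifted at least twice as much, 10.4 kcal/mol against 0.6 kcal/mol in the median; what is measured is the change of medium, not the error of the continuum model. The rule, applied to this pair, misses by 1.2 kcal/mol, within the 1.3 kcal/mol allowed; the 2-chlorophenyl member stays the lower member, in the gas phase and in the conductor-like model of acetonitrile.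

How often such an estimate holds was counted on some computed cases of the class; for further cases it may hold less often.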